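`Fc1ccccc1/[CH:5]=[S+:7]/[O-:3].FC(F)(F)[C:2]#[CH:6]`

The bonds change in a ring of five atoms: C5, S7 and O3 of one molecule, and C2 and C6 of the other. The sulfur-containing molecule, `Fc1ccccc1/[CH:5]=[S+:7]/[O-:3]`, is a three-atom chain in which C5 is double-bonded to S7 and S7 is single-bonded to O3; as drawn, S7 carries a formal positive charge and O3 a formal negative one. C5 bears one hydrogen and an aryl group, a phenyl ring with fluorine on the ring carbon adjacent to the one bonded to C5. Across the double bond, this aryl group stands trans to O3. The other molecule, `FC(F)(F)[C:2]#[CH:6]`, is a three-carbon chain with a triple bond between C2 and C6. C6 bears one hydrogen, and C2 bears the trifluoromethyl group.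

Two new bonds join the molecules. C5-C2 forms between the aryl-bearing carbon and the trifluoromethyl-bearing carbon, and O3-C6 forms between the oxygen and the hydrogen-bearing end of the triple bond. C5-S7 drops to a single bond, and C2-C6 drops to a double bond. No atom is lost: the product, `Fc1ccccc1[C@H:5]1[S:7][O:3][CH:6]=[C:2]1C(F)(F)F`, holds every atom of both molecules.

The product contains a five-membered ring. Going round it from C5, the atoms are S7, O3, C6 and C2, and C2 closes the circuit to C5. The formal charges of the sulfur-containing molecule are absent from the drawn product, and S7 bears no substituent outside the ring. C5 keeps its hydrogen and its fluorinated aryl group and is drawn as a stereocentre in one configuration. The trifluoromethyl group stays on C2, now a ring carbon adjacent to C5, and the remaining hydrogen of the former triple bond stays on C6, the ring carbon bonded to O3.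

As drawn, this reaction is a 1,3-dipolar cycloaddition of a sulfine (a thiocarbonyl oxide) to an alkyne; a card of that class is counted over 49 such reactions that we have computed ourselves, each with a path that joins its two ends; all of them are computed here along the path that bonds the substituted carbon of the alkyne to the carbon end of the dipole, and vary in the group trans to the oxygen on the thiocarbonyl S-oxide's hydrogen-bearing carbon and in the group on the triple bond. Energies are electronic energies at ωB97M-V/def2-TZVP//B3LYP-D3(BJ)/def2-SVP in the gas phase; a barrier counts from the separated molecules. On the card the middle eight tenths of the barriers run from 14.8 kcal/mol to 23.4 kcal/mol, around a median of 16.8 kcal/mol. The card's test on itself: each member is left out in turn and given the median of the others; the mean absolute error is 2.6 kcal/mol, and 53% of the estimates lie within two kcal/mol. Left out in its turn, this reaction is given 16.9 kcal/mol. Calculated, the barrier is 15.2 kcal/mol. Among the card's barriers this one lies inside the span that holds eight of ten. At 1.7 kcal/mol too high, the estimate's miss is smaller than the card's mean error of 2.6 kcal/mol. At the saddle point, C5-C2 measures 2.29 Å to 2.43 Å in eight of ten of the card's reactions, 2.35 Å by the card's estimate and 2.34 Å in the calculation; O3-C6 measures 1.92 Å to 2.09 Å in eight of ten of the card's reactions, 2.02 Å by the card's estimate and 2.03 Å in the calculation. As judged by how far its bonds have changed, the saddle point is early.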